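Right, everyone: the forecaster thought that an open chain should close into a five-membered ring, and it reasoned from nothing more than the two structures you are about to see. Here they are, left to right: `C/[N:1]=[C:6](\c1ccc(-c2ccccc2)cc1)[N:2]=[N+:9]=[N-:4]>>C[n:1]1[c:6](-c2ccc(-c3ccccc3)cc2)[n:2][n:9][n:4]1`. As drawn, from left to right, this step is an azide-tetrazole ring closure.

Read the left side with me. N1 carries the methyl group and has a double bond to C6. C6 carries the biphenyl group and a single bond to N2, and N2 opens the azide chain, which runs on through N9 to N4. N9 bears a formal plus charge and N4 a formal minus charge. Now the right side. N1, C6, N2, N9 and N4 make up a five-membered ring, and the methyl group stays on N1. Which bond is new? N1-N4 forms, and it is the only bond that does. No bond breaks. C6-N2, N1-C6, N2-N9 and N9-N4 change only in bond order.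

So what should it take to get there? The forecaster reasoned that the azide must bend before N4 could reach N1. It expected the lowest reactant minimum to have the azide extended away from N1, and it reasoned that part of the cost would lie in bringing the chain round. The forecaster judged that the methyl group on N1 should favour closure slightly. The forecaster argued that the biphenyl group on C6 should spread the developing charge and should leave the approach of the two ends unhindered. How high, then? The forecaster thought that the chain was already held in conjugation, and it expected the stabilization of the ring to develop only partway along the path. The forecaster guessed a barrier height from those two points. And the transition state? The forecaster expected N1-N4 to stand at a distance between that of the open form and that of the final ring bond. It expected the azide to be clearly bent and the ring partly flattened at that point. It concluded that such a transition state would be central.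

Now you can turn to the calculation. Energies are given in electronic energy at PBE0-D3(BJ)/def2-TZVP//B3LYP-D3(BJ)/def2-SVP in the gas phase, unless something else is named, and a barrier is counted from the reactant at its lowest located minimum. What does a continuum do to the climb? Going from the gas phase to the SMD (solvation model based on density) continuum model of acetonitrile at B3LYP-D3(BJ)/def2-SVP, in electronic energy, lowers the barrier, counted from the reactant at its lowest located minimum, by 1.3 kcal/mol. And a second one? Going from the gas phase to the SMD (solvation model based on density) continuum model of toluene at B3LYP-D3(BJ)/def2-SVP, in electronic energy, moves the barrier, counted from the reactant at its lowest located minimum, by 1.0 kcal/mol, which counts as about the same.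

Now, how high is the saddle point across the levels? The barrier in electronic energy above the reactant at its lowest located minimum in the gas phase, always with the saddle point and the minima on both sides as optimised at B3LYP-D3(BJ)/def2-SVP, comes to 13.0 kcal/mol at B3LYP-D3(BJ)/def2-SVP, 15.6 kcal/mol at M06-2X/6-311+G(d,p), 13.8 kcal/mol at ωB97M-V/def2-TZVP, 14.3 kcal/mol at ωB97X-D/def2-SVP and 13.8 kcal/mol at PBE0-D3(BJ)/def2-TZVP. The blind forecast of 19.0 kcal/mol for the barrier in electronic energy above the reactant at its lowest located minimum at PBE0-D3(BJ)/def2-TZVP//B3LYP-D3(BJ)/def2-SVP in the gas phase came out 5.2 kcal/mol too high.

Where does the path end? The step as a whole comes with a reaction energy in electronic energy between the separate, relaxed molecules of the two sides at PBE0-D3(BJ)/def2-TZVP//B3LYP-D3(BJ)/def2-SVP in the gas phase that comes to -22.9 kcal/mol.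

Now take the new bond. The closed ring holds N1-N4 measuring 1.35 Å at the product end of the path. You can set that beside N1-N4 measuring 2.20 Å at the transition state. The forecast of 2.05 Å for N1-N4 came out 0.15 Å too short, which counts as a hit.

How far have the bonds come by then? Charges are IAO charges and bond orders are Wiberg bond orders in the IAO basis, at B3LYP-D3(BJ)/def2-SVP. The saddle point carries N1-N4 with a bond order of 0.32 at the transition state and C6-N2 with a bond order of 1.08. Beside them stand N1-C6 with a bond order of 1.73 and N9-N4 with a bond order of 2.20. N1-N4 has covered 23% of the way to its product bond order.

What of the two atoms that join? The path has -0.32 e on N1 at the reactant end of the path, and then -0.25 e on N1 at the transition state. The other atom shows -0.13 e on N4 at the reactant end of the path, and then -0.08 e on N4 at the transition state.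

Along the path the bonds change in one stage. That leaves the look of the transition state. The blind forecast that the transition state would be central does not hold: this is an early transition state.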